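`[Rh+2:3]<-1<-2<-3<-4([O:5]C(=[O:1])C(C)(C)C)(<-[n:6]5n(c6-c(nc5-c5[cH:4]cc(s5)C)c(=O)n(C)c(=O)n6)CC)<-[cH]5[cH]4[cH]3[cH]2[cH-]51>>[Rh+2:3]<-1<-2<-3<-4<-5(<-[cH]6[cH]1[cH-]4[cH]2[cH]63)([c:4]1cc(C)sc1-c1[n:6]5n(c2nc(=O)n(c(=O)c-2n1)C)CC)<-[O:5]=C(C(C)(C)C)[OH:1]`

Start at the far end of the drawing, at the methyl on the thiophene. The five-membered ring runs from that methyl-bearing carbon through sulfur to the carbon that holds the fused rings, and the next ring atom is C4, which carries H4. The attached carbon sits between N6 and a second nitrogen of a six-membered triazine. The nitrogen next to N6 bears an ethyl, and the triazine shares an edge with another six-membered ring holding two carbonyls and a methyl on nitrogen. N6 lends its electrons to Rh3, and there we reach the metal. In the starting complex Rh3 holds cyclopentadienyl and pivalate. O5 is the carboxylate oxygen on Rh3, and O1 is the carbonyl oxygen beside it. At the start C4 touches Rh3, though no bond is drawn. What happens here is a carbon-hydrogen cleavage at rhodium in which a bound carboxylate takes the hydrogen. As drawn, Rh3-C4 and H4-O1 form, and C4-H4 breaks. Both geometries and energies are those of OrbMol v2, a neural network potential. The whole bears one positive charge overall, with no counterion. The start is the form with one carboxylate arm free, and the cost of reaching it from the chelate is left out.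

A forecaster was then given the drawing, the kind of step and a note on the starting form, and no number. It reasoned that C4 already leaned toward the cationic metal, so most of the cost of turning the ring and opening the carboxylate had been paid before the step began. It took the free oxygen O1, made electron-rich by the bulky alkyl group, to be well placed to pull H4 across a six-membered arrangement in one short concerted shift. The electrophilic metal, left hungrier by its unsubstituted ring, and the fairly acidic thiophene hydrogen both seemed to help, while strain in the forming five-membered metallacycle and the weak basicity of a cation-bound carboxylate kept the barrier from vanishing, and it settled on a modest one. For the end it pictured a strong Rh3-C4 bond with pivalic acid still held through O5, a weaker donor than carboxylate, with the new hydrogen on O1 perhaps touching the metallated carbon or the sulfur-bearing ring, and it called the step slightly downhill. It placed the saddle point fairly central, with Rh3-C4 already near its bonded length, C4-H4 well stretched, and the hydrogen roughly shared between C4 and O1.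

Here is what the calculation found. OrbMol v2 aims to copy ωB97M-V/def2-TZVPD; a small network taught at this level on similar steps corrected the electronic energies. Zero-point energy is left out of the electronic energies, and a hydrogen moves in this step. The zero is the starting form, in gas-phase electronic energy. The computation finds a 6.8 kcal/mol barrier. The path began from one initial conformer. On the barrier the forecaster offered 9.0 kcal/mol, which is 2.2 kcal/mol too high. The second minimum sits 12.4 kcal/mol below the first, and it faces a return barrier of 19.2 kcal/mol. On the end minus the start the forecaster named -4.0 kcal/mol, which is 8.4 kcal/mol too high.

The carbon and the metal come first. Rh3-C4 reads 2.18 Å in the transition structure, against 2.45 Å before the step and 2.01 Å after the step. For Rh3-C4 at the saddle the forecast stood at 2.16 Å, 0.02 Å too short. Then comes the moving hydrogen. C4-H4 runs from 1.08 Å before the step to 1.25 Å in the transition structure. The forecast of 1.34 Å for C4-H4 in the transition structure was 0.09 Å too long. H4-O1 is 1.41 Å in the transition structure and 0.98 Å after the step. The angle C4-H4-O1 measures 170° at the saddle point. The remaining contacts at the metal finish the picture. Rh3-O5 is 2.05 Å at the saddle, against 2.02 Å before the step and 2.12 Å after the step. At the saddle point the angle O5-Rh3-C4 comes to 99°, and at the saddle point the angle N6-Rh3-C4 is 78°, after the step 78°.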